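The reactant `CC[C:3](=[O:5])/[CH:4]=[C:7](/C)[O:2][C:9](=O)OC(C)C` carries an ethyl group on the ketone carbon C3, whose oxygen is O5. Next to C3 stands C4, which bears one hydrogen and is double-bonded to C7. C7 holds a methyl group and the oxygen O2, and O2 links C7 to C9, the carbonyl carbon of a carbonate whose other oxygen carries an isopropyl group. As drawn, C3 and O2 stand on the same side of the C4-C7 double bond, so the chain of C3, C4, C7 and O2 separates the ketone oxygen O5 from the carbonate carbon C9. The product `CC/[C:3]([O:5][C:9](=O)OC(C)C)=[CH:4]/[C:7](C)=[O:2]` holds the same atoms in a different arrangement: the carbonate sits on O5, C7 carries the ketone oxygen O2 and the methyl group, and the ethyl group stays on C3. Reactant and product are isomers, and each is the enol carbonate of one ketone: in the reactant the enol oxygen stands on the methyl-bearing carbon, in the product on the ethyl-bearing carbon. C9 keeps its carbonyl oxygen and its isopropoxy oxygen and exchanges its partner on the chain. Reading the two structures bond by bond, O5-C9 forms and O2-C9 breaks, and these are the two bonds made or lost outright. Along the chain, double and single bonds swap places: O5-C3 drops to a single bond, C3-C4 rises to a double bond, C4-C7 drops to a single bond, and C7-O2 rises to a double bond. The ethyl and methyl groups take no part in any of this. Neither structure bears a formal charge and no second reagent is drawn, so the step is a rearrangement of one molecule. Energies are electronic, at B3LYP-D3(BJ)/def2-SVP; the barrier is counted from the minimum at the reactant end of the path; each number in a solvent rests on single points at the gas-phase geometries and is set against the gas phase; 0.5 kcal/mol or less counts as about the same. In the calculation, this transfer of the carbonate group has a barrier of 15.7 kcal/mol in the gas phase. The conductor-like model raises the barrier by 0.4 kcal/mol in acetonitrile and raises it by 0.3 kcal/mol in toluene: both count as about the same as in the gas phase. SMD leaves the barrier unchanged to the tenth of a kcal/mol in acetonitrile and lowers it by 0.1 kcal/mol in toluene: both count as about the same as in the gas phase. The conductor-like model and SMD lie within 0.5 kcal/mol of each other in the barrier, for each solvent. Charges are IAO charges. The labelled atoms as drawn are the ketone carbon C3 and its oxygen O5, the carbon C4, the enol carbon C7 and its oxygen O2, and the carbonate carbon C9: at them O5-C9 forms, O2-C9 breaks, C3-C4 and C7-O2 rise to double bonds, and O5-C3 and C4-C7 drop to single bonds. At the transition state the labelled atoms bear 0.13 e more charge, signs aside, than at the reactant end of the path. Take 100 steps computed alike whose labelled atoms bear over 0.10 e more charge, signs aside, at the transition state: acetonitrile in the conductor-like model lowers the barrier in 62 of them, leaves it about the same in 21 and raises it in 17; this step is among the 21 with about the same barrier; in SMD acetonitrile leaves this step's barrier about the same.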